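`[H]/[N:5]=[C:6](\C)N.N[CH2:4][NH2:3]`

Two bonds have to be made and two have to be broken. H4-C6 forms and H3-N5 forms, while C4-H4 breaks and N3-H3 breaks. The whole reaction, with labels on the reacting atoms, is `[H]/[N:5]=[C:6](\C)N.N[CH2:4][NH2:3]>>[H]/[N:3]=[CH:4]\N.C[CH:6](N)[NH2:5]`.

The partner that gives up the two hydrogens is `N[CH2:4][NH2:3]`, a methylene carbon carrying two amino groups. H4 sits on the carbon C4 and H3 sits on the neighbouring nitrogen N3. The partner that takes them up is `[H]/[N:5]=[C:6](\C)N`, where N5 and C6 are joined by a double bond and C6 also carries a methyl group and an amino group. In the products the roles are swapped. The C4-N3 bond rises to a double bond in `[H]/[N:3]=[CH:4]\N`, and the C6-N5 bond drops to a single bond in `C[CH:6](N)[NH2:5]`. So a pair of hydrogens moves from one carbon-nitrogen unit to the other. Counting round the reacting atoms, N3, C4, H4, C6, N5 and H3 close a ring of six at the transition state.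

That leaves several things open. Does the transfer run through in one go, or does it pause on the way? Where on the path does the transition state lie? Which of the two hydrogens has come further there, the one travelling between the nitrogens or the one travelling between the carbons? And how high is the climb?

Two conventions come in at this point. For the energies, barriers are counted from the complex of the two partners; unless something else is named they are given in electronic energy, in the gas phase, at B3LYP-D3(BJ)/def2-SVP. For the bonding, the bond orders are of Wiberg's kind, in the IAO basis and the charges are IAO charges.

I start at the reactant end and look at how H4 and H3 stand between their old and new partners: at 1% of the stretch of the path in which the bonds change the electronic energy at B3LYP-D3(BJ)/def2-SVP in the gas phase is 11.8 kcal/mol above the complex of the two partners, with H4-C6 at 2.01 Å (bond order 0.03), H3-N5 at 1.95 Å (0.06), C4-H4 at 1.10 Å (0.91), N3-H3 at 1.02 Å (0.86).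

On the question of a pause, the calculation gives a plain result: the path has a single stage. As for the top of the climb, the transition state lies at 59% of the stretch of the path in which the bonds change, and judged by how far the bond changes have come, the transition state is central.

Now the two hydrogens at that top. For each hydrogen I set its old bond against its new one. For the hydrogen between the nitrogens, N3-H3 and H3-N5 are about equally far along at the transition state. For the hydrogen between the carbons, C4-H4 and H4-C6 are about equally far along at the transition state. Setting one hydrogen against the other, H3-N5 is further along than H4-C6 at the transition state, and N3-H3 is further along than C4-H4 at the transition state.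

The height is the number a synthetic chemist asks for next. Along this path the calculation gives a barrier of 46.1 kcal/mol in electronic energy above the complex of the two partners at B3LYP-D3(BJ)/def2-SVP in the gas phase. On the same geometries the second method gives a barrier of 52.7 kcal/mol in electronic energy above the complex of the two partners at ωB97M-V/def2-TZVP//B3LYP-D3(BJ)/def2-SVP in the gas phase.

What remains is the product end of the path, with the same four distances to look at, each hydrogen now beside its new partner: at 99% of the stretch of the path in which the bonds change the electronic energy at B3LYP-D3(BJ)/def2-SVP in the gas phase is 23.5 kcal/mol above the complex of the two partners, with H4-C6 at 1.12 Å (bond order 0.84), H3-N5 at 1.03 Å (0.83), C4-H4 at 1.78 Å (0.07), N3-H3 at 1.82 Å (0.09).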